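`CO[C:2](C)=[C:5]=O.CCC[CH:1]=[O:4]`

Two new bonds have to be made in this step, C2-C1 and C5-O4, and two existing bonds change their order: C2-C5 drops to a single bond, and C1-O4 drops to a single bond. The first reactant, `CO[C:2](C)=[C:5]=O`, has C2 and C5 joined by a double bond, and C5 carries a terminal oxygen through a second double bond. C2 bears a methoxy group and a methyl group. The second reactant, `CCC[CH:1]=[O:4]`, is an aldehyde in which C1 and O4 are doubly bonded and C1 bears a propyl chain and one hydrogen. In the product, `CCC[C@H:1]1[C@:2](C)(OC)[C:5](=O)[O:4]1`, the atoms C1, C2, C5 and O4 are joined in a four-membered ring. C2 keeps its methoxy and methyl groups, C1 keeps its propyl chain, and C5 holds a carbonyl oxygen outside the ring.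

The saddle point linking these structures and the minima on both sides were optimised at B3LYP-D3(BJ)/def2-SVP in gas phase, and every other level named here is a single point on those geometries. In this account, energies are given in electronic energy at B3LYP-D3(BJ)/def2-SVP in the gas phase, unless something else is named, and a barrier is counted from the separated molecules. What does the dispersion term do to the barrier of this step? What happens to that barrier when functional and basis set are both exchanged? And how high is the saddle point at each level?

For the dispersion term, at B3LYP-D3(BJ)/def2-SVP, in electronic energy, the D3(BJ) dispersion term lowers the barrier, counted from the separated molecules, by 7.1 kcal/mol. The exchange of functional and basis set is the next case: going from B3LYP-D3(BJ)/def2-SVP to M06-2X/def2-TZVP//B3LYP-D3(BJ)/def2-SVP, in electronic energy in the gas phase, raises the barrier, counted from the separated molecules, by 5.7 kcal/mol. The height of the saddle point can now be stated level by level: with the saddle point and the minima on both sides kept as optimised at B3LYP-D3(BJ)/def2-SVP, the barrier in electronic energy above the separated molecules in the gas phase comes to 10.9 kcal/mol at B3LYP-D3(BJ)/def2-SVP, 18.1 kcal/mol at B3LYP/def2-SVP and 16.6 kcal/mol at M06-2X/def2-TZVP.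

The two ends of the step raise a separate question: how far apart in energy do the relaxed molecules on each side lie? The calculation finds a -41.4 kcal/mol reaction energy in electronic energy between the separate, relaxed molecules of the two sides at B3LYP-D3(BJ)/def2-SVP in the gas phase. Next in the same order comes a -35.4 kcal/mol reaction energy in electronic energy between the separate, relaxed molecules of the two sides at B3LYP/def2-SVP//B3LYP-D3(BJ)/def2-SVP in the gas phase. Closing the series is a -41.3 kcal/mol reaction energy in electronic energy between the separate, relaxed molecules of the two sides at M06-2X/def2-TZVP//B3LYP-D3(BJ)/def2-SVP in the gas phase.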